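How high is the barrier of this step, and how far does the number depend on the level of theory?

Start with the bonds. In `Br[C:5]#[N+:9][O-:3].CO[C@H](C)[CH:2]=[O:7]>>CO[C@H](C)[C@H:2]1[O:3][N:9]=[C:5](Br)[O:7]1`, two bonds have to be made, C5-O7 and O3-C2. Look at the left side. C5 carries the bromine and is triply bonded to N9, and N9 carries O3; the formal charges are positive on N9 and negative on O3. In the second molecule C2 is the carbonyl carbon, double-bonded to O7, and it is attached to a stereocentre with a methoxy group and a methyl group. On the right side, C5-N9 is drawn as a double bond, and O7-C2 drops to a single bond. O3-N9 is drawn single on both sides. The bromine stays on C5 and the hydrogen stays on C2. The product holds a five-membered ring, with C2, O3, N9, C5 and O7 in turn.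

As drawn, from left to right, this step is a 1,3-dipolar cycloaddition of a nitrile oxide to a carbonyl group.

At the saddle point the reacting atoms form a ring of five atoms. That saddle point and the minima on both sides were optimised at B3LYP-D3(BJ)/def2-SVP, and every other level here is a single point on those geometries. Two questions stand open. How high is the saddle point above the separated molecules? And how far does that figure differ from one level to the next?

Here the level is B3LYP-D3(BJ)/def2-SVP in the gas phase, energies are told in electronic energy and a barrier is measured from the separated molecules, save where something else is named. The calculation finds an 8.1 kcal/mol barrier above the separated molecules, in electronic energy at B3LYP-D3(BJ)/def2-SVP in the gas phase. For the step as a whole, the same level yields a reaction energy of -38.9 kcal/mol between the separate, relaxed molecules of the two sides, in electronic energy at B3LYP-D3(BJ)/def2-SVP in the gas phase.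

Now keep the geometries and the functional, and take another basis set. Here the climb comes out as a 5.1 kcal/mol barrier above the separated molecules, in electronic energy at B3LYP-D3(BJ)/6-31G(d)//B3LYP-D3(BJ)/def2-SVP in the gas phase. The step as a whole carries a reaction energy of -44.4 kcal/mol between the separate, relaxed molecules of the two sides, in electronic energy at B3LYP-D3(BJ)/6-31G(d)//B3LYP-D3(BJ)/def2-SVP in the gas phase. With B3LYP-D3(BJ)/def2-SVP as the reference, B3LYP-D3(BJ)/6-31G(d)//B3LYP-D3(BJ)/def2-SVP gives a barrier, counted from the separated molecules, that is 3.0 kcal/mol lower, in electronic energy in the gas phase.

Last, keep the geometries and change both the functional and the basis set. This single point yields a 14.3 kcal/mol barrier above the separated molecules, in electronic energy at ωB97X-D/def2-TZVP//B3LYP-D3(BJ)/def2-SVP in the gas phase. The step as a whole carries a reaction energy of -40.5 kcal/mol between the separate, relaxed molecules of the two sides, in electronic energy at ωB97X-D/def2-TZVP//B3LYP-D3(BJ)/def2-SVP in the gas phase. With B3LYP-D3(BJ)/def2-SVP as the reference, ωB97X-D/def2-TZVP//B3LYP-D3(BJ)/def2-SVP gives a barrier, counted from the separated molecules, that is 6.2 kcal/mol higher, in electronic energy in the gas phase.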